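Look first at the two reactants as drawn, `[CH2:6]=[CH:2][C@H:1]([O:3][C:9](=[CH2:4])OC)C(=O)CC` and `[CH2:6]=[CH:2][C@@H:1]([O:3][C:9](=[CH2:4])OC)C1CC1`. What sits on C1? In both, C1 carries O3, which leads on to C9 with its methoxy group and its methylene end C4. C1 also carries the vinyl group, C2 and C6. The last place on C1 holds the group that varies: the propanoyl group in one member, the cyclopropyl group in the other. Which bonds must change? O3-C1 breaks and C4-C6 forms, and you can trace a ring of six atoms through C1, C2, C6, C4, C9 and O3. That puts the varied group right on an atom that loses a bond.

What would you expect from these drawings alone? The forecaster reasoned that positive character would build up around C1 at the transition state. The forecaster argued that the cyclopropyl ring should stabilise that centre through its bent bonds, and that the propanoyl carbonyl should resist the charge. The forecaster concluded that the cyclopropyl member would have the lower barrier, and it guessed a size for the gap between the two.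

For the energies, the level is ωB97M-V/def2-TZVP//B3LYP-D3(BJ)/def2-SVP in the gas phase and the energies are given in electronic energy, unless something else is named; a barrier is counted from the reactant at its lowest located minimum. The members are compared by their boat transition states, and the chair ones are left out. The blind forecast that the cyclopropyl member would have the lower barrier holds: the barrier in electronic energy above the reactant at its lowest located minimum at ωB97M-V/def2-TZVP//B3LYP-D3(BJ)/def2-SVP in the gas phase for the cyclopropyl member, 24.9 kcal/mol, is lower than that for the propanoyl member, 26.0 kcal/mol. Concerning that gap, the blind forecast of 2.5 kcal/mol for the gap by which the cyclopropyl member would lie below the other, both barriers taken in electronic energy above the reactant at its lowest located minimum at ωB97M-V/def2-TZVP//B3LYP-D3(BJ)/def2-SVP in the gas phase, came out 1.4 kcal/mol too large, which counts as a hit. In the calculation, the barrier in electronic energy above the reactant at its lowest located minimum at ωB97M-V/def2-TZVP//B3LYP-D3(BJ)/def2-SVP in the gas phase of the propanoyl member lies 1.1 kcal/mol above that of the cyclopropyl member. Look also at this pair of barriers: the barrier in electronic energy above the reactant at its lowest located minimum at B3LYP-D3(BJ)/def2-SVP in the gas phase for the propanoyl member, 18.5 kcal/mol, is lower than that for the cyclopropyl member, 19.6 kcal/mol.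

What do you find at each transition state? One convention comes in here: bond orders are Wiberg bond orders in the IAO basis, at B3LYP-D3(BJ)/def2-SVP. Start with O3-C1, the bond on the carbon that carries the varied group. The optimised structures show lengths of 2.75 Å for C4-C6 and 1.87 Å for O3-C1 at the transition state of the propanoyl member, and lengths of 2.68 Å for C4-C6 and 1.90 Å for O3-C1 at the transition state of the cyclopropyl member. The two members are about the same in the O3-C1 distance, the mean share of their change in bond order that the two forming and breaking bonds have made and the synchronicity, all at the transition state.

Now turn to C4-C6. You will see that C6 stands two bonds from C1. Here, C4-C6 at the transition state of the propanoyl member, 2.75 Å, is longer than that bond at the transition state of the cyclopropyl member, 2.68 Å. Within each member, at the transition state of the cyclopropyl member, O3-C1 is further along than C4-C6, and at the transition state of the propanoyl member, C4-C6 is less advanced than O3-C1. Along the path, the transition state is early in both members.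

Where does the step end? The reaction energy in electronic energy between the separate, relaxed molecules of the two sides at ωB97M-V/def2-TZVP//B3LYP-D3(BJ)/def2-SVP in the gas phase for the propanoyl member, -38.2 kcal/mol, is lower than that for the cyclopropyl member, -36.8 kcal/mol.

Does the C4-C6 distance at the transition state go along with the barrier here?

In this pair the lower barrier in electronic energy above the reactant at its lowest located minimum at ωB97M-V/def2-TZVP//B3LYP-D3(BJ)/def2-SVP in the gas phase goes with the shorter C4-C6 distance at the transition state.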